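`CC(=O)[CH:1]=[N+:4]=[N-:9].C/[CH:6]=[CH:5]/C1CCC1`

Five atoms make the ring I have to follow: C1, N4, N9, C6 and C5. I write the step out in full: `CC(=O)[CH:1]=[N+:4]=[N-:9].C/[CH:6]=[CH:5]/C1CCC1>>CC(=O)[C@@H:1]1[N:4]=[N:9][C@@H:6](C)[C@@H:5]1C1CCC1`. As drawn, from left to right, this step is a 1,3-dipolar cycloaddition of a diazo compound to an alkene.

I read the left partner now, `CC(=O)[CH:1]=[N+:4]=[N-:9]`. C1 carries one hydrogen and a carbonyl group, and the carbonyl carbon carries a methyl group. C1 is double-bonded to N4, and N4 is double-bonded to N9. N4 has the positive formal charge. N9 has the negative one.

The right partner is `C/[CH:6]=[CH:5]/C1CCC1`. Its double bond joins C5 and C6. C6 carries a methyl group and one hydrogen. C5 carries one hydrogen and a cyclobutane ring, a ring of four carbons.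

Now the product, `CC(=O)[C@@H:1]1[N:4]=[N:9][C@@H:6](C)[C@@H:5]1C1CCC1`. I walk round its new ring. C1 is bonded to N4, N4 to N9, N9 to C6, C6 to C5, and C5 back to C1. So the ring has five atoms, and it carries no formal charge. C1 keeps the carbonyl group, C6 keeps the methyl group and C5 keeps the cyclobutane ring.

I can settle the bookkeeping from the drawing. Two bonds form: C1-C5 and N9-C6. C1-N4 drops to a single bond. C5-C6 drops to a single bond as well. N4 and N9 are double-bonded on both sides of the arrow.

Now I need numbers, and two conventions come with them. Energies are given in electronic energy at B3LYP-D3(BJ)/def2-SVP in the gas phase and a barrier is counted from the complex of the two partners, unless something else is named. The bond orders are of Wiberg's kind, in the IAO basis.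

I look at C1 and C5, then at N9 and C6. 27% into the stretch of the path in which the bonds change, the electronic energy at B3LYP-D3(BJ)/def2-SVP in the gas phase stands at 21.6 kcal/mol above the complex of the two partners; C1-C5 is 2.43 Å long (bond order 0.18), N9-C6 is 2.30 Å long (0.19).

How high is the barrier to joining C1 to C5 and N9 to C6? The calculation gives a 24.1 kcal/mol barrier at B3LYP-D3(BJ)/def2-SVP in the gas phase, in electronic energy, above the complex of the two partners, and beside it stands a 26.2 kcal/mol barrier at ωB97M-V/def2-TZVP//B3LYP-D3(BJ)/def2-SVP in the gas phase, in electronic energy, above the complex of the two partners.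

Where does the transition state for closing C1-C5 and N9-C6 lie on the path? 42% of the stretch of the path in which the bonds change lies before the transition state. How far have C1-C5 and N9-C6 moved there? The two forming bonds have made 37% of their change in bond order at the transition state, on average: by that measure (under 40% early, over 60% late) it is early; where it lies on the way, in per cent of the stretch, is another measure.

Do C1-C5 and N9-C6 change together or one after the other? Along the path N9-C6 and C1-C5 change together. Has C1-C5 or N9-C6 come further at the transition state? At the transition state, N9-C6 and C1-C5 are about equally far along. Along the path the bonds change in one stage.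

I go on to C1-C5 and N9-C6 once more. 97% into the stretch of the path in which the bonds change, the electronic energy at B3LYP-D3(BJ)/def2-SVP in the gas phase stands at 7.9 kcal/mol below the complex of the two partners; C1-C5 is 1.69 Å long (bond order 0.91), N9-C6 is 1.62 Å long (0.90). From the point at 97% of that stretch the energy has 9.7 kcal/mol yet to fall to the minimum at the product end of the path. The step carries a -17.6 kcal/mol reaction energy at B3LYP-D3(BJ)/def2-SVP in the gas phase, in electronic energy, between the minima at the two ends of the path. On the same geometries the more reliable ωB97M-V/def2-TZVP gives this step a reaction energy of -26.9 kcal/mol.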